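What happens to this diazo ketone when it loses its nitrogen, and how high is the barrier for that step?

Begin with the groups on and next to the reacting atoms in the reaction as drawn, `C[Si](C)(C)C[C@H:5](C)[C:8](=O)[CH:2]=[N+:9]=[N-:1]>>C[Si](C)(C)C[C@H:5](C)[CH:2]=[C:8]=O.[N:9]#[N:1]`. C8 is a carbonyl carbon, double-bonded to its oxygen and flanked by two carbon neighbours. One neighbour is C2, which carries a single hydrogen and the diazo unit: N9 is bonded to C2, and N1 stands at the end of the chain. The drawing puts a formal plus on N9 and a formal minus on N1. The other neighbour of C8 is C5, a stereocentre bearing a hydrogen, a methyl group and a methylene group, and that methylene carries the trimethylsilyl group. The silicon stands two bonds away from C5, so it belongs to the substituent and has no bond on the list of changes.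

Now read across the arrow. On the product side N9 and N1 are free dinitrogen, which bears no formal charges, so C2-N9 breaks and N9-N1 rises to a triple bond. C5 no longer stands on C8: C5-C8 breaks and C5-C2 forms. The alkyl group has shifted by one atom along the chain, and C2 now holds it in place of the nitrogen. C8 keeps its oxygen, and C8-C2 rises to a double bond. The product is a ketene. The drawing gives C5 the same sense on both sides, with C2 in the place that C8 held. All five bond changes belong to the same step, so the question of height concerns one saddle point between the reactant and the two products.

Energies are electronic, at B3LYP-D3(BJ)/def2-SVP; the barrier is counted from the minimum at the reactant end of the path; each number in a solvent rests on single points at the gas-phase geometries and is set against the gas phase; 0.5 kcal/mol or less counts as about the same. In the calculation this step has a barrier of 47.0 kcal/mol in the gas phase. In acetonitrile the conductor-like model lowers the barrier by 0.1 kcal/mol and SMD raises it by 0.3 kcal/mol: both count as about the same as in the gas phase. In toluene the conductor-like model lowers the barrier by 0.1 kcal/mol and SMD raises it by 0.8 kcal/mol: the first counts as about the same as in the gas phase. Acetonitrile and toluene leave the barrier about where the other does, 0.0 kcal/mol apart, both in the conductor-like model. The charges are IAO charges. The labelled atoms are C5, the stereocentre; C8, the carbonyl carbon; C2, the diazo carbon; and N9 and N1, the two nitrogens; at them C5-C2 forms, C5-C8 and C2-N9 break, C8-C2 rises to a double bond and N9-N1 rises to a triple bond. The labelled atoms bear 0.41 e less charge, whatever its sign, at the transition state than at the reactant end of the path. In every 100 steps computed alike whose labelled atoms bear over 0.10 e less charge, signs aside, at the transition state, acetonitrile in the conductor-like model lowers the barrier in 31, raises it in 33 and leaves it about the same in 36: this step belongs to the 36 with about the same barrier; in SMD acetonitrile leaves this step's barrier about the same. On the same geometries the more reliable ωB97M-V/def2-TZVP gives this step a gas-phase barrier of 38.9 kcal/mol.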